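`COC(=O)[CH:3]=[N+:9]=[N-:2].COC(=O)C[C:6]#[C:7]C`

What does exchanging the (methoxycarbonyl)methyl group on C6 for a 1,3-dioxolan-2-yl group do to the barrier when the diazo ester adds across the alkyne?

In the diazo ester `COC(=O)[CH:3]=[N+:9]=[N-:2]`, C3 carries the ester group and is joined to N9, which is joined to the terminal N2. The alkyne `COC(=O)C[C:6]#[C:7]C` has a methyl group on C7 and the (methoxycarbonyl)methyl group on C6. The alkyne `C[C:7]#[C:6]C1OCCO1` has the methyl group on C7 and the 1,3-dioxolan-2-yl group on C6. The products are `COC(=O)C[C:6]1=[C:7](C)[C@@H:3](C(=O)OC)[N:9]=[N:2]1` and `COC(=O)[C@@H:3]1[N:9]=[N:2][C:6](C2OCCO2)=[C:7]1C`. Each product holds a ring of five atoms: C3, C7, C6, N2 and N9. Two bonds form, C3-C7 and N2-C6, while C3-N9 drops to a single bond and C6-C7 drops from a triple to a double bond. The group that varies sits on C6, an atom that gains a bond.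

From the structures, the forecaster expected repulsion between the oxygen lone pairs of the 1,3-dioxolan-2-yl group and the approaching N2. It reasoned that this rigid ring would make the approach to C6 more costly. The forecaster pictured a flexible tether in the (methoxycarbonyl)methyl group that could rotate its carbonyl out of the way. The ring oxygens should also hold the complex of the two partners more tightly, and that was expected to raise the apparent barrier. The forecaster concluded that the (methoxycarbonyl)methyl member would have the lower barrier, and it estimated how wide the gap would be.

Unless something else is named, an energy here is an electronic energy at ωB97M-V/def2-TZVP on geometries from B3LYP-D3(BJ)/def2-SVP in the gas phase and a barrier is counted from the complex of the two partners. The blind forecast that the (methoxycarbonyl)methyl member would have the lower barrier does not hold: the barrier in electronic energy above the complex of the two partners at ωB97M-V/def2-TZVP//B3LYP-D3(BJ)/def2-SVP in the gas phase for the 1,3-dioxolan-2-yl member, 27.0 kcal/mol, is lower than that for the (methoxycarbonyl)methyl member, 29.0 kcal/mol. Now the gap. The blind forecast of 1.5 kcal/mol for the gap by which the (methoxycarbonyl)methyl member would lie below the other, both barriers taken in electronic energy above the complex of the two partners at ωB97M-V/def2-TZVP//B3LYP-D3(BJ)/def2-SVP in the gas phase, came out 3.5 kcal/mol too large. In the calculation, the barrier in electronic energy above the complex of the two partners at ωB97M-V/def2-TZVP//B3LYP-D3(BJ)/def2-SVP in the gas phase of the 1,3-dioxolan-2-yl member lies 2.0 kcal/mol below that of the (methoxycarbonyl)methyl member.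

Turn to the transition states. By bond order is meant the Wiberg bond order in the IAO basis, at B3LYP-D3(BJ)/def2-SVP. The bond that reaches the changed carbon is N2-C6, and its partner is C3-C7. The two members are about the same in the C3-C7 distance, the N2-C6 distance, the mean share of their change in bond order that the two forming bonds have made and the synchronicity, all at the transition state. Along the path, the transition state is early in both members.

The step ends at the two products. The reaction energy in electronic energy between the minima at the two ends of the path at ωB97M-V/def2-TZVP//B3LYP-D3(BJ)/def2-SVP in the gas phase for the (methoxycarbonyl)methyl member, -41.4 kcal/mol, and that for the 1,3-dioxolan-2-yl member, -41.4 kcal/mol, are about the same.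

For comparison, the (methoxycarbonyl)methyl member has a 27.2 kcal/mol barrier in electronic energy above the complex of the two partners at B3LYP-D3(BJ)/def2-SVP in the gas phase for the (methoxycarbonyl)methyl member. The 1,3-dioxolan-2-yl member has a 26.0 kcal/mol barrier in electronic energy above the complex of the two partners at B3LYP-D3(BJ)/def2-SVP in the gas phase for the 1,3-dioxolan-2-yl member.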